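On seeing `C1[C@@H]2[C@H](NCC1)CN(C2)c1c(F)cc2c(c1[C:6]#[CH:1])n(C1CC1)cc(c2=O)C(O)=O.COc1ccc(cc1)[N:5]=[N+:2]=[N-:3]>>[c:6]1([n:5]([n:2][n:3][cH:1]1)-c1ccc(OC)cc1)-c1c(c(cc2c(c(cn(c21)C1CC1)C(O)=O)=O)F)N1C[C@@H]2CCCN[C@@H]2C1`, the forecaster judged that the alkyne was not strongly activated. The forecaster was shown the structures, the changing bonds, the method and what was asked, but no number. As drawn, the step is a cycloaddition of an azide to a terminal alkyne that gives the 1,5-triazole. In the product, C1-N3 and C6-N5 are new bonds in a five-membered ring.

What has to be known before any height can be named? The forecaster reasoned that the ring bearing the alkyne was mildly electron-poor but carried an amino donor beside it. It thought the anisyl group would only slightly raise the azide's frontier levels. The barrier should then sit close to that of ordinary unactivated pairs of azide and alkyne, with the bending of both partners as the main cost.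

Is that all the cost? The forecaster pictured the aryl group on C6 beside the anisyl group on N5. It concluded that the ring system would have to twist out of the plane of approach, at some penalty. Dispersion contact between the anisyl ring and the ring face should repay part of that penalty.

And the new bonds: which should be shorter at the transition state? The forecaster reasoned that C1 and N3 carried no substituent and could approach closely. It expected C6-N5 to be the longer bond because C6 and N5 each carried a group. It also argued from the polarisation of the alkyne that N3 should be the more nucleophilic end of the azide, but this was a mistake, as that end is the substituted nitrogen, N5.

What can the calculation put against this? Behind geometries and energies stands a neural network potential named OrbMol v2. The potential imitates ωB97M-V with def2-TZVPD. Geometries and energies both carry a correction from a small network taught on like steps at the potential's target DFT level. The measure is gas-phase electronic energy, from the separated molecules. The height of the climb comes out as an activation barrier of 13.5 kcal/mol. The blind guess of 19.0 kcal/mol for the barrier lay 5.5 kcal/mol too high. How do the two sides of the equation compare? They differ by a -76.1 kcal/mol reaction energy between the separated, relaxed molecules of the two sides. One initial conformer lies behind the barrier.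

What does a finished bond look like? For a yardstick, the computation shows a C1-N3 length of 1.35 Å at the product end of the path and C6-N5 measuring 1.36 Å at the path's product end. Charges and Wiberg bond orders were taken from GFN2-xTB. What of the multiple bonds of the reactants? The saddle point carries a C1-C6 bond order of 2.49 at the transition state and an N2-N3 bond order of 2.03.

Now the forming bonds. The optimised structure has a C1-N3 length of 2.06 Å at the saddle. The forecast of 2.08 Å for C1-N3 ended up 0.02 Å too long. That same bond carries a C1-N3 bond order of 0.33. And its partner? The saddle point shows a C6-N5 bond order of 0.22, with a C6-N5 distance of 2.17 Å. The guess of 2.30 Å for C6-N5 ended up 0.13 Å too long.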